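On `CC(=[C:3]=[O:2])[Si](C)(C)C` the ketene carbon C3 carries no hydrogen. It is bonded to O2, the ketene oxygen, and to a carbon that bears a methyl group and a trimethylsilyl group. The silicon therefore sits one carbon away from C3, and the methyl group sits at the same distance. On `[CH2:7]=[C:5]=O` there is no substituent at all: C7 is a methylene end with two hydrogens, and C5 is bonded to C7 and to an oxygen that carries no label. The product is `C/C(=C1\CC(=O)O1)[Si](C)(C)C`, and the whole step as drawn is `O=[C:5]=[CH2:7].CC([Si](C)(C)C)=[C:3]=[O:2]>>C/C([Si](C)(C)C)=[C:3]1\[CH2:7][C:5](=O)[O:2]1`. As drawn, from left to right, this step is a [2+2] cycloaddition of two ketenes to a 4-alkylidene beta-lactone (the diketene type).

Two bonds form, and each of them joins one partner to the other. C7-C3 forms: the methylene end of the parent ketene goes onto the ketene carbon of the substituted partner. C5-O2 forms: the ketene carbon of the parent takes up the oxygen of the substituted partner. No bond breaks in the drawing. C7-C5 drops to a single bond, and so does C3-O2.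

The product has a ring of four atoms, three carbons and one oxygen. Going round it, C3 is joined to C7, C7 to C5, C5 to O2, and O2 back to C3. C7 keeps its two hydrogens and now stands between C3 and C5. C5 keeps its unlabelled oxygen as a carbonyl group, which lies outside the ring. O2 ends up with two single bonds, one to C3 and one to C5.

C3 keeps its double bond to the carbon bearing the methyl and trimethylsilyl groups, and that double bond is drawn on both sides of the arrow. In the product it stands outside the ring, so both groups sit one atom out from the ring carbon C3. No hydrogen moves in this step, and the silicon stays on its carbon. The only groups on the atoms of the new ring are therefore the two hydrogens on C7, the carbonyl oxygen on C5, and the substituted alkene carbon on C3.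

Counted from the complex of the two partners, the energies are electronic, at B3LYP-D3(BJ)/def2-SVP in the gas phase; how far a bond has come is measured by the share made of its change in Wiberg bond order from end to end of the path. The step has a barrier of 31.8 kcal/mol and a reaction energy of -16.7 kcal/mol. The saddle point has C7-C3 at 1.74 Å (bond order 0.62) and C5-O2 at 2.33 Å (bond order 0.15). The 251 steps of its class, computed alike, have a median of 33% for how far the two forming bonds have come at the saddle point, and eight of ten lie between 26% and 44%; here it is 39% on the mean: this step lies inside that span. Up to a reaction energy of -30.8 kcal/mol, their median, these steps make up the more downhill half, with saddle points at a median of 28%; the other half at 39%: in this class the bonds have come less far at the saddle points of the more downhill steps; this step is of the less downhill half. Taken class by class, 87 classes computed alike: the classes' saddle points lie at a median of 27% in the third with the most downhill median reaction energies (-107.9 kcal/mol to -31.5 kcal/mol), 39% in the middle third, 51% in the third at the uphill end (-9.5 kcal/mol to +39.7 kcal/mol); this step's class, at -30.8 kcal/mol, belongs to the middle third; for related steps textbooks know this direction, the more downhill the earlier the saddle point, as the Hammond postulate. Of every 100 steps of this step's class 97 have the bond in C7-C3's place further along at the saddle point, 0 the one in C5-O2's place, and in 3 the two are level or no call can be made; in this step C7-C3 is the further along. Within 11 points of the median of this step's class: there lie eight of ten or more of its steps, and so much a next step of the class has to allow for; less far the more downhill that next step is.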